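In `C[C:5](=[S:1])[O:9][c:6]1cccc(-c2ccc([N+](=O)[O-])cc2)c1>>C[C:5]([S:1][c:6]1cccc(-c2ccc([N+](=O)[O-])cc2)c1)=[O:9]`, the bond to be made is C6-S1 and the bond to be broken is C6-O9. The step drawn here, read from left to right, is a 1,3 shift of an aryl group from oxygen to sulfur in O-aryl thiono compounds. The reactant is an aryl ester of thioacetic acid in which sulfur is the doubly bonded atom. C5 carries a methyl group, a double bond to S1 and a single bond to O9. S1 is terminal, bonded to C5 alone, and O9 is the bridge between C5 and the ring carbon C6. C6 bears no hydrogen, and its two ring neighbours each bear one. One of the two carbons meta to C6 carries a second benzene ring through a single carbon-carbon bond, and the other meta carbon bears a hydrogen. The second ring has a nitro group para to that biaryl bond, drawn with a positive nitrogen and a negative oxygen, so the molecule carries no net charge. Each of the two rings has four hydrogens. At the acyl carbon, O9-C5 rises to a double bond and C5-S1 drops to a single bond. What is new in the product is a sulfur bridge: S1 now joins C5 to C6, and O9 is the terminal carbonyl oxygen on C5. The product is an aryl thioester of acetic acid. Barriers from the reactant at its lowest located minimum, in electronic energy, in the gas phase, on geometries optimised at B3LYP-D3(BJ)/def2-SVP. At B3LYP/def2-SVP this step's barrier is 41.8 kcal/mol, at B3LYP-D3(BJ)/def2-SVP 41.6 kcal/mol: a move by -0.2 kcal/mol. The moves of 253 steps computed alike in its class have the median -0.2 kcal/mol; between -0.5 kcal/mol and +0.3 kcal/mol fall eight of ten moves: this step lies inside that span. In the median the class hardly moves, by -0.2 kcal/mol: what matters is the allowance; the barrier at B3LYP-D3(BJ)/def2-SVP of a next step computed alike is estimated by its barrier at B3LYP/def2-SVP with the class's median added, give or take 0.5 kcal/mol: for eight of ten or more of the counted steps the allowance was enough. On this step itself the barrier at B3LYP/def2-SVP lies 0.2 kcal/mol from the one at B3LYP-D3(BJ)/def2-SVP; the median added brings it to 41.6 kcal/mol, 0.0 kcal/mol away: within the allowance. This step is itself among the 253 steps counted.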